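The groups at the reacting atoms can be read off the drawing: `FC(F)(F)[C:2]#[N+:4][O-:3].COC[C:9](C(F)F)=[O:1]>>COC[C@@:9]1(C(F)F)[O:3][N:4]=[C:2](C(F)(F)F)[O:1]1`. As drawn, from left to right, this step is a 1,3-dipolar cycloaddition of a nitrile oxide to a carbonyl group.

In the nitrile oxide `[O-:3][N+:4]#[C:2]C(F)(F)F`, C2 bears a trifluoromethyl group and is joined by a triple bond to N4, which carries a formal positive charge. O3, bonded to N4, carries a formal negative charge. The ketone `COC[C:9](=[O:1])C(F)F` has C9 as its carbonyl carbon and O1 as its carbonyl oxygen. C9 bears a difluoromethyl group and a methoxymethyl group, whose methylene carbon is the atom bonded to C9 and is itself bonded to the ether oxygen. Two bonds form: C2-O1 joins the nitrile oxide carbon to the carbonyl oxygen, and O3-C9 joins the nitrile oxide oxygen to the carbonyl carbon. O1-C9 drops to a single bond. C2-N4, a triple bond in the reactant, is a double bond in the product `COC[C@@:9]1(C(F)F)[O:3][N:4]=[C:2](C(F)(F)F)[O:1]1`, which is a five-membered ring of C9, O3, N4, C2 and O1 and bears no formal charges. C2 has three neighbours in the product, where it had two, and C9 has four, where it had three. These four neighbours of C9 are all different, and the product is drawn with one configuration at this stereocentre.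

As its zero a barrier has the separated molecules; all barriers rest on electronic energies from B3LYP-D3(BJ)/def2-SVP; the structures are the gas-phase ones throughout, and a solvent model is laid on them in single-point calculations. This step has a barrier of 8.6 kcal/mol in the gas phase and one of 11.4 kcal/mol in a conductor-like polarizable continuum model of acetonitrile; the shift with the change of medium is +2.8 kcal/mol. In the class as counted, 72 steps, the median shift of the barrier is +2.8 kcal/mol; eight of ten lie between +2.3 kcal/mol and +3.5 kcal/mol; this step is one of the counted; it lies within that span. With a further step of the class in view, to get the barrier in the conductor-like model of acetonitrile, add 2.8 kcal/mol to the one in the gas phase; the margin that goes with the estimate is 0.7 kcal/mol, the farthest that the span runs from its median; the margin takes up the spread of the shift: how near a continuum model comes to a real solvent is another matter. Put to this step, the rule gives 8.6 kcal/mol plus 2.8 kcal/mol, or 11.4 kcal/mol: to the tenth the barrier computed in the conductor-like model of acetonitrile; with nothing added the gap would be 2.8 kcal/mol.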